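The bonds to be made in `[CH:7]#[N+:1][CH2-:9].C[C:4](C(F)(F)F)=[CH2:2]>>C[C@:4]1(C(F)(F)F)[CH:7]=[N:1][CH2:9][CH2:2]1` are C7-C4 and C9-C2. As drawn, from left to right, this step is a 1,3-dipolar cycloaddition of a nitrile ylide to an alkene. The nitrile ylide `[CH:7]#[N+:1][CH2-:9]` is a chain of three atoms: C7, which carries one hydrogen and a triple bond to N1; N1, which bears the formal positive charge; and C9, a methylene end with the formal negative charge. The alkene `[CH2:2]=[C:4](C)C(F)(F)F` has two unlike ends: C2 carries two hydrogens, whereas C4 bears a methyl group and a trifluoromethyl group. C4-C2 drops to a single bond. The triple bond at C7 becomes a double bond to N1 in the product `C[C@:4]1(C(F)(F)F)[CH:7]=[N:1][CH2:9][CH2:2]1`, which carries no formal charges. Its ring has five members, in the order C4, C7, N1, C9 and C2. In this ring C4 holds four different groups, namely the methyl group, the trifluoromethyl group, C7 and C2, and it is drawn with one defined configuration. As its zero a barrier has the separated molecules; the structures are the gas-phase ones throughout, and a solvent model is laid on them in single-point calculations; one level serves throughout, B3LYP-D3(BJ)/def2-SVP, and the energies are electronic. The barrier of this step is 2.5 kcal/mol in the gas phase, 3.3 kcal/mol in a conductor-like polarizable continuum model of toluene: a change of +0.8 kcal/mol. In the class as counted, 166 steps, the shift of the barrier has +1.0 kcal/mol as its median and +0.5 kcal/mol to +1.5 kcal/mol as the span of eight in ten; this step, itself counted, lies within that span. With a further step of the class in view, add 1.0 kcal/mol to its barrier in the gas phase to estimate the one in the conductor-like model of toluene, plus or minus 0.5 kcal/mol, the span's greatest distance from the median; the margin is on the shift alone, not on how true the continuum model is. Carried out on this step, the rule gives 2.5 kcal/mol plus 1.0 kcal/mol, that is 3.5 kcal/mol, while the conductor-like model of toluene gives 3.3 kcal/mol, and that leaves 0.2 kcal/mol, inside the margin; the barrier in the gas phase, left as it is, lies 0.8 kcal/mol from the value computed in the conductor-like model of toluene.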